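`Cl[C:1]#[N+:2][O-:8].N#CCOC(=O)[CH:3]=[CH2:6]`

I start with the ring. Five atoms carry every change: C1, N2 and O8 from `Cl[C:1]#[N+:2][O-:8]`, and C3 and C6 from `N#CCOC(=O)[CH:3]=[CH2:6]`. The first partner is a chain of three atoms with a chlorine on C1, a positive formal charge on N2 and a negative one on O8. The second partner is an alkene. C3 bears the ester group, and C6 is the methylene end.

Now the bonds. C1-C6 forms. O8-C3 forms. That closes the ring, and I write the product as `N#CCOC(=O)[C@@H:3]1[CH2:6][C:1](Cl)=[N:2][O:8]1`. In the drawing C1-N2 drops to a double bond and C6-C3 drops to a single bond. The chlorine stays on C1. The ester group stays on C3, next to the ring oxygen. Good, the step is fixed.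

There is one saddle point here. How high does it lie? From where do I count? Which level do I ask? I need a convention before any number: what follows is electronic energy at ωB97M-V/def2-TZVP on geometries from B3LYP-D3(BJ)/def2-SVP in the gas phase wherever nothing else is named, with each barrier counted from the separated molecules.

With that set, the calculation yields a barrier in electronic energy above the separated molecules at ωB97M-V/def2-TZVP//B3LYP-D3(BJ)/def2-SVP in the gas phase that comes to 5.8 kcal/mol.

Next, the starting point. Two molecules can meet and form a complex on the way to the saddle point. What does the climb look like from that complex? From there I find a barrier in electronic energy above the complex of the two partners at ωB97M-V/def2-TZVP//B3LYP-D3(BJ)/def2-SVP in the gas phase that comes to 11.4 kcal/mol. I keep both numbers, each with its own zero.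

How far apart do the two zeros lie at the level of the geometry itself? There, counted from the complex of the two partners the barrier in electronic energy at B3LYP-D3(BJ)/def2-SVP in the gas phase is 7.9 kcal/mol higher than counted from the separated molecules. The depth of the complex is no sharp number here: in a double-zeta basis close partners borrow each other's basis functions, and that lowers both the complex and the transition state by a few kcal/mol against the separated molecules.

Now the level of theory. I leave the structures as they are and change only the method. Then on the geometries optimised at B3LYP-D3(BJ)/def2-SVP, the saddle point's and those of the minima on both sides, the barrier in electronic energy above the separated molecules in the gas phase comes to 1.0 kcal/mol at B3LYP-D3(BJ)/def2-SVP, 5.2 kcal/mol at B3LYP/6-31G(d), -0.6 kcal/mol at B3LYP-D3(BJ)/6-31G(d), 1.5 kcal/mol at PBE0-D3(BJ)/def2-SVP and 5.8 kcal/mol at ωB97M-V/def2-TZVP.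

What is each shift against the geometry's own level? I take them one at a time. In electronic energy in the gas phase, the change from B3LYP-D3(BJ)/def2-SVP to B3LYP/6-31G(d)//B3LYP-D3(BJ)/def2-SVP raises the barrier, counted from the separated molecules, by 4.3 kcal/mol. In electronic energy in the gas phase, the change from B3LYP-D3(BJ)/def2-SVP to B3LYP-D3(BJ)/6-31G(d)//B3LYP-D3(BJ)/def2-SVP lowers the barrier, counted from the separated molecules, by 1.6 kcal/mol. In electronic energy in the gas phase, the change from B3LYP-D3(BJ)/def2-SVP to PBE0-D3(BJ)/def2-SVP//B3LYP-D3(BJ)/def2-SVP moves the barrier, counted from the separated molecules, by 0.5 kcal/mol, which counts as about the same.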